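I start with what is drawn: `c1ccc(C[N:3]=[N+:7]=[N-:8])cc1.C[C:5]#[C:9]Br>>C[c:5]1[n:8][n:7][n:3](Cc2ccccc2)[c:9]1Br`. On the azide, N3 carries the benzyl group, a methylene that links it to a phenyl ring. N3 is bonded to N7, and N7 to the terminal N8. On the alkyne, C5 carries a methyl group and C9 carries bromine. Two bonds must form: N3-C9 and N8-C5. So in the product the bromine sits on the ring carbon bonded to N3, and the methyl group sits on the ring carbon bonded to N8. As drawn, from left to right, this step is a 1,3-dipolar cycloaddition of an azide to an alkyne.

I fix the structures now. The saddle point and the minima on both sides were optimised at B3LYP-D3(BJ)/def2-SVP, and every other level is a single point on those geometries. How high is the barrier at the geometry's own level? What does each other level give for this saddle point? How far does each number stand from the first one?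

The setting, unless another is named: electronic energy, B3LYP-D3(BJ)/def2-SVP, the gas phase, with a barrier measured from the separated molecules. I begin with a barrier of 13.8 kcal/mol in electronic energy above the separated molecules at B3LYP-D3(BJ)/def2-SVP in the gas phase. The same functional on another basis set gives a barrier of 17.5 kcal/mol in electronic energy above the separated molecules at B3LYP-D3(BJ)/def2-TZVP//B3LYP-D3(BJ)/def2-SVP in the gas phase. I keep that basis set and change the functional, and the calculation gives a barrier of 17.4 kcal/mol in electronic energy above the separated molecules at PBE0-D3(BJ)/def2-TZVP//B3LYP-D3(BJ)/def2-SVP in the gas phase. A third functional brings a barrier of 18.2 kcal/mol in electronic energy above the separated molecules at M06-2X/6-31G(d)//B3LYP-D3(BJ)/def2-SVP in the gas phase. One more functional I take on two basis sets. The first single point gives a barrier of 18.3 kcal/mol in electronic energy above the separated molecules at ωB97X-D/def2-SVP//B3LYP-D3(BJ)/def2-SVP in the gas phase. The second gives a barrier of 22.3 kcal/mol in electronic energy above the separated molecules at ωB97X-D/def2-TZVP//B3LYP-D3(BJ)/def2-SVP in the gas phase.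

Now the product side, in the same order. I begin with a reaction energy that comes to -77.8 kcal/mol in electronic energy between the separate, relaxed molecules of the two sides at B3LYP-D3(BJ)/def2-SVP in the gas phase. Next comes a reaction energy that comes to -70.2 kcal/mol in electronic energy between the separate, relaxed molecules of the two sides at B3LYP-D3(BJ)/def2-TZVP//B3LYP-D3(BJ)/def2-SVP in the gas phase. Then I have a reaction energy that comes to -80.3 kcal/mol in electronic energy between the separate, relaxed molecules of the two sides at PBE0-D3(BJ)/def2-TZVP//B3LYP-D3(BJ)/def2-SVP in the gas phase. The third functional brings a reaction energy that comes to -82.2 kcal/mol in electronic energy between the separate, relaxed molecules of the two sides at M06-2X/6-31G(d)//B3LYP-D3(BJ)/def2-SVP in the gas phase. The last two single points give a reaction energy that comes to -83.7 kcal/mol in electronic energy between the separate, relaxed molecules of the two sides at ωB97X-D/def2-SVP//B3LYP-D3(BJ)/def2-SVP in the gas phase. And then a reaction energy that comes to -76.1 kcal/mol in electronic energy between the separate, relaxed molecules of the two sides at ωB97X-D/def2-TZVP//B3LYP-D3(BJ)/def2-SVP in the gas phase.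

Back to the barrier, and to the distance from the geometry's own level. I keep the order. In electronic energy in the gas phase, the change from B3LYP-D3(BJ)/def2-SVP to B3LYP-D3(BJ)/def2-TZVP//B3LYP-D3(BJ)/def2-SVP raises the barrier, counted from the separated molecules, by 3.7 kcal/mol. I take the next single point: in electronic energy in the gas phase, the change from B3LYP-D3(BJ)/def2-SVP to PBE0-D3(BJ)/def2-TZVP//B3LYP-D3(BJ)/def2-SVP raises the barrier, counted from the separated molecules, by 3.6 kcal/mol. On to the third functional: in electronic energy in the gas phase, the change from B3LYP-D3(BJ)/def2-SVP to M06-2X/6-31G(d)//B3LYP-D3(BJ)/def2-SVP raises the barrier, counted from the separated molecules, by 4.4 kcal/mol. Two single points remain. For the first of them, in electronic energy in the gas phase, the change from B3LYP-D3(BJ)/def2-SVP to ωB97X-D/def2-SVP//B3LYP-D3(BJ)/def2-SVP raises the barrier, counted from the separated molecules, by 4.5 kcal/mol. For the second, in electronic energy in the gas phase, the change from B3LYP-D3(BJ)/def2-SVP to ωB97X-D/def2-TZVP//B3LYP-D3(BJ)/def2-SVP raises the barrier, counted from the separated molecules, by 8.5 kcal/mol.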